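In `C[C:4]#[N+:3][N-:5]/[CH:1]=[N:6]/c1ccccc1Cl>>C[c:4]1[n:3][n:5][cH:1][n:6]1-c1ccccc1Cl` one bond has to be made, C4-N6, and none has to be broken. The open chain carries a methyl group on C4, and N6 bears the ortho-chlorophenyl ring. C4-N3 goes from triple to double as drawn. C1-N6 drops to a single bond, and N5-C1 rises to a double bond. C4, N3, N5, C1 and N6 then make up the five-membered ring of the product, with the aryl group on N6 and the methyl group on C4.

The step drawn here, read from left to right, is a ring closure of an N-imidoyl nitrile imine to a 4H-1,2,4-triazole.

The structures of the saddle point and of the minima on both sides come from an optimisation at B3LYP-D3(BJ)/def2-SVP, and every other level here is a single point on those geometries. How high is the barrier at the geometry's own level? What does each single point give on those structures? And what reaction energy comes with each level?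

The setting, unless another is named: electronic energy, B3LYP-D3(BJ)/def2-SVP, the gas phase, with a barrier measured from the reactant at its lowest located minimum.

The ring closure has to pass a 3.6 kcal/mol barrier at B3LYP-D3(BJ)/def2-SVP in the gas phase, in electronic energy, above the reactant at its lowest located minimum.

Now the single points, one method after another. The first of them gives a 5.5 kcal/mol barrier at B3LYP/6-31G(d)//B3LYP-D3(BJ)/def2-SVP in the gas phase, in electronic energy, above the reactant at its lowest located minimum. A change of method on that basis set gives a 5.0 kcal/mol barrier at M06-2X/6-31G(d)//B3LYP-D3(BJ)/def2-SVP in the gas phase, in electronic energy, above the reactant at its lowest located minimum. The same method on its second basis set gives a 5.6 kcal/mol barrier at M06-2X/def2-TZVP//B3LYP-D3(BJ)/def2-SVP in the gas phase, in electronic energy, above the reactant at its lowest located minimum. The remaining single point gives a 4.3 kcal/mol barrier at PBE0-D3(BJ)/def2-TZVP//B3LYP-D3(BJ)/def2-SVP in the gas phase, in electronic energy, above the reactant at its lowest located minimum.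

Between the open chain and the ring, the geometry's own level places a reaction energy of -48.9 kcal/mol at B3LYP-D3(BJ)/def2-SVP in the gas phase, in electronic energy, between the reactant and the product, each at its lowest located minimum. The single points follow in the same order, opening with a reaction energy of -46.2 kcal/mol at B3LYP/6-31G(d)//B3LYP-D3(BJ)/def2-SVP in the gas phase, in electronic energy, between the reactant and the product, each at its lowest located minimum. The second comes to a reaction energy of -54.3 kcal/mol at M06-2X/6-31G(d)//B3LYP-D3(BJ)/def2-SVP in the gas phase, in electronic energy, between the reactant and the product, each at its lowest located minimum. The third comes to a reaction energy of -51.5 kcal/mol at M06-2X/def2-TZVP//B3LYP-D3(BJ)/def2-SVP in the gas phase, in electronic energy, between the reactant and the product, each at its lowest located minimum. The fourth comes to a reaction energy of -52.7 kcal/mol at PBE0-D3(BJ)/def2-TZVP//B3LYP-D3(BJ)/def2-SVP in the gas phase, in electronic energy, between the reactant and the product, each at its lowest located minimum.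

How far does each barrier stand from the value at the geometry's own level, and on which side? Set against B3LYP-D3(BJ)/def2-SVP, B3LYP/6-31G(d)//B3LYP-D3(BJ)/def2-SVP raises the barrier, counted from the reactant at its lowest located minimum, by 1.9 kcal/mol; both barriers are in electronic energy in the gas phase. For the next single point, set against B3LYP-D3(BJ)/def2-SVP, M06-2X/6-31G(d)//B3LYP-D3(BJ)/def2-SVP raises the barrier, counted from the reactant at its lowest located minimum, by 1.4 kcal/mol; both barriers are in electronic energy in the gas phase. For the third, set against B3LYP-D3(BJ)/def2-SVP, M06-2X/def2-TZVP//B3LYP-D3(BJ)/def2-SVP raises the barrier, counted from the reactant at its lowest located minimum, by 2.0 kcal/mol; both barriers are in electronic energy in the gas phase. For the fourth, set against B3LYP-D3(BJ)/def2-SVP, PBE0-D3(BJ)/def2-TZVP//B3LYP-D3(BJ)/def2-SVP moves the barrier, counted from the reactant at its lowest located minimum, by 0.7 kcal/mol: the two values count as about the same; both barriers are in electronic energy in the gas phase.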